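`C[c:7]1c(=O)o[cH:1][cH:9][cH:4]1.CS[C:6]#[CH:3]>>CS[C:6]1=[CH:3][C@@:7]2(C)C(=O)O[C@@H:1]1[CH:9]=[CH:4]2`

`O=c1o[cH:1][cH:9][cH:4][c:7]1Cl.CS[C:6]#[CH:3]>>CS[C:6]1=[CH:3][C@:7]2(Cl)C(=O)O[C@H:1]1[CH:9]=[CH:4]2`

Each of the two reactions drawn here, read from left to right, is a Diels-Alder reaction of a 2-pyrone with an alkyne.

In both the methyl member and the chloro member the alkyne partner is the same: a methylthio group on C6, a hydrogen on C3, and a triple bond C3-C6 between them. The pyrone skeleton is the same too: a six-membered ring of five carbons and one oxygen, with a carbonyl carbon bonded to that ring oxygen. Going round the ring from the carbonyl carbon one meets C7, C4, C9, C1 and the ring oxygen. The two ring atoms that react are C7 and C1. In each reaction two bonds form, C7-C3 and C1-C6, and no bond breaks. C3-C6 is a double bond in the product. C4-C9 rises to a double bond, and C7-C4 and C9-C1 each drop to a single bond. The one change sits on C7: the methyl member carries a methyl group there, the chloro member a chlorine atom. That group stands directly on an atom that gains a bond. Each product is a bridged bicycle with C7 and C1 as bridgeheads, linked by three two-atom bridges: C3-C6, C4-C9, and the carbonyl carbon with the ring oxygen. The methylthio group stays on C6.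

The zero of both barriers is the separated molecules; the geometries come from the gas phase for both media; a gap is called only where it is larger than 1.0 kcal/mol; every barrier below is an electronic energy at B3LYP-D3(BJ)/def2-SVP.

In the gas phase one finds a barrier of 16.3 kcal/mol for the methyl member and of 15.2 kcal/mol for the chloro member; the gap is 1.1 kcal/mol, and the lower barrier is the chloro member's.

In a conductor-like polarizable continuum model of toluene, the methyl member has a barrier of 17.0 kcal/mol and the chloro member one of 16.2 kcal/mol: 0.8 kcal/mol apart, and so too close to call.

With the change of medium the methyl member's barrier moves by +0.7 kcal/mol and the chloro member's by +1.0 kcal/mol; the chloro member's barrier less the methyl member's makes a gap of -1.1 kcal/mol before the change and of -0.8 kcal/mol after, a move of 0.3 kcal/mol.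

Across 533 counted pairs of 315 reactions in this class, a single barrier moves by a median of 0.7 kcal/mol, the gap of a pair by a median of 0.2 kcal/mol, signs left aside; eight of ten gaps stay within 0.5 kcal/mol; where the gap is called in the gas phase, in 344 pairs, the order holds in the conductor-like model of toluene in 320, turns in none and is too close to call in 24; this pair is one of those counted.

As for a further pair of this class, the gap in the gas phase stands for the gap in the conductor-like model of toluene, give or take 0.5 kcal/mol in eight cases of ten; a barrier by itself moves by 0.7 kcal/mol in the median, at least twice as far as a gap (0.2 kcal/mol); these numbers leave aside how near the continuum model comes to the truth.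

This pair's gap moves by 0.3 kcal/mol, within the allowance of 0.5 kcal/mol; and the order that is called in the gas phase cannot be called in the conductor-like model of toluene.

How often such an estimate holds was counted on some computed cases of the class; for further cases it may hold less often.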